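The forecaster could see the two drawn molecules, the product, the list of bonds that change, and the method and medium; it could see no energy, no distance and no bond order from the calculation. The whole step is `C=CC[N+:9](=[CH2:1])[O-:7].Cl[C:3]#[CH:5]>>C=CC[N:9]1[CH2:1][CH:5]=[C:3](Cl)[O:7]1`. As to the names used below, partner A is `C=CC[N+:9](=[CH2:1])[O-:7]`, which bears C1, O7 and N9, and partner B is `[CH:5]#[C:3]Cl`, which bears C3 and C5. In partner A the nitrogen N9 bears a formal positive charge, an allyl group, a double bond to the methylene carbon C1 and a single bond to the negatively charged oxygen O7. In partner B the triple bond joins C3, which bears the chlorine, to C5, which bears a hydrogen. The product `C=CC[N:9]1[CH2:1][CH:5]=[C:3](Cl)[O:7]1` is a ring of five atoms in which C1 is joined to C5 and O7 to C3. Two bonds form, C1-C5 and O7-C3, and no bond of either molecule is lost as drawn. The allyl group appears unchanged on both sides.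

From these structures the forecaster reasoned toward a barrier. It reasoned that the unsubstituted methylene end would keep the three-atom unit small and reactive. The allyl group was thought to be a spectator. The forecaster judged the chlorinated alkyne to be only a mildly activated reaction partner, so it expected a barrier somewhat under that of the parent alkyne. For the geometry, the forecaster argued that the two ends of the three-atom unit differ in character, so the two new bonds should be unequally advanced. It expected the carbon-carbon contact to be the shorter of the two, and it expected the contact of oxygen with the chlorine-bearing carbon to be the longer. The forecaster reasoned that ring closure onto an alkyne should release a great deal of energy. On the position of the saddle point it concluded that such a step should have a transition state close to the reactants, with long forming bonds.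

The geometry comes first. At the saddle point the reacting atoms form a ring of five atoms. The optimised structure has a C1-C5 distance of 2.27 Å at the transition state; the forecast of 2.20 Å for C1-C5 was 0.07 Å too short, which counts as a hit. The finished ring has a C1-C5 distance of 1.51 Å at the product end of the path. The second new bond runs from the oxygen to the chlorine-bearing carbon, and the saddle point shows an O7-C3 distance of 2.16 Å at the transition state. For this contact, the forecast of 2.35 Å for O7-C3 was 0.19 Å too long. O7-C3 is the shorter of the two contacts at the saddle point, so the guess that it would be the longer did not hold. Its final value is an O7-C3 distance of 1.36 Å at the product end of the path.

Distances alone leave open how much bonding has developed, and for that a convention is needed: the charges are IAO charges and the bond orders are of Wiberg's kind, in the IAO basis, at B3LYP-D3(BJ)/def2-SVP. In these terms, the bond order of C1-C5 at the transition state, 0.30, and that of O7-C3, 0.27, are about the same. Measured against the whole change of each bond, C1-C5 has made 30% of its change in bond order at the transition state, and O7-C3 has made 25% of its change in bond order. The calculation adds that along the path the bonds change in one stage. The bonds inside the partners have also responded, with a C5-C3 bond order of 2.50 at the transition state and a C1-N9 bond order of 1.43. On average the two forming bonds stand at 28% of their change in bond order. Regarding the place of the saddle point on the path, the blind forecast that the transition state would be early holds: this is an early transition state.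

The energies remain, and their convention is this: unless something else is named, an energy here is an electronic energy at ωB97M-V/def2-TZVP on geometries from B3LYP-D3(BJ)/def2-SVP in the gas phase, and a barrier is counted from the separated molecules. The ring closure has a reaction energy in electronic energy between the separate, relaxed molecules of the two sides at ωB97M-V/def2-TZVP//B3LYP-D3(BJ)/def2-SVP in the gas phase that comes to -57.3 kcal/mol. A split of the barrier into the cost of reshaping each partner and what they recover on contact is available at the level of the geometries: the 9.8 kcal/mol of electronic energy to distort partner A, the 10.9 kcal/mol of electronic energy to distort partner B and the electronic interaction energy of -13.2 kcal/mol between them add up to the barrier of 7.5 kcal/mol in electronic energy above the separated molecules at B3LYP-D3(BJ)/def2-SVP in the gas phase. With the functional of the text's convention, the climb from the two free molecules to the saddle point is an 11.4 kcal/mol barrier in electronic energy above the separated molecules at ωB97M-V/def2-TZVP//B3LYP-D3(BJ)/def2-SVP in the gas phase. The blind forecast of 14.0 kcal/mol for the barrier in electronic energy above the separated molecules at ωB97M-V/def2-TZVP//B3LYP-D3(BJ)/def2-SVP in the gas phase was 2.6 kcal/mol too high.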